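`[CH2:8]=[NH+:1][CH2-:5].[CH4:6]`

Methylene groups sit on both sides of the nitrogen N1, which bears one hydrogen and a formal positive charge, and the carbon C6 carries only hydrogens in the step `[CH2:8]=[NH+:1][CH2-:5].[CH4:6]>>[CH3:8][NH:1][CH2:5][CH3:6]`. The class of this step gathers steps that start from two molecules, drawn from a public data set and recomputed alike, in each of which, as here, a carbon-carbon bond forms, a carbon-hydrogen bond forms, a carbon-hydrogen bond breaks and a carbon-nitrogen double bond becomes a single bond. The class takes in which changing bonds share an atom and leaves out all else in a structure; in size the members go up to 10 non-hydrogen atoms. The first molecule is the parent azomethine ylide, a chain of three heavy atoms: C8 is doubly bonded to N1, and C5, singly bonded to N1, carries the formal negative charge. The second molecule is methane, with H6 as one of the four hydrogens on C6. No reacting carbon bears a substituent other than hydrogen. The C6-H6 bond breaks, and H6 ends up on the methylene carbon C8 in the new C8-H6 bond. The carbon C6 attaches to the carbanionic end through the new C5-C6 bond, and C8-N1 drops to a single bond. At the saddle point the reacting atoms C5, N1, C8, H6 and C6 form a ring of five atoms. New in the product, ethylmethylamine, are an ethyl group on N1, built from C5 and C6, and a methyl group on N1, whose carbon C8 now bears the former H6; N1 is a neutral amine nitrogen. Barriers from the separated molecules, in electronic energy, in the gas phase, on geometries optimised at B3LYP-D3(BJ)/def2-SVP. The barrier of this step: 37.1 kcal/mol at M06-2X/def2-TZVP; 36.1 kcal/mol at ωB97M-V/def2-TZVP; the move, -1.0 kcal/mol. The 78 steps of its class computed alike show -1.2 kcal/mol in the median for that change, eight of ten between -1.8 kcal/mol and -0.5 kcal/mol: this step lies inside that span. The barrier at M06-2X/def2-TZVP with the class's median added came within 0.7 kcal/mol of the barrier at ωB97M-V/def2-TZVP in eight of ten or more of these steps: allow for as much on a next step of the class. Left as it stands, this step's 37.1 kcal/mol at M06-2X/def2-TZVP lies 1.0 kcal/mol from its barrier at ωB97M-V/def2-TZVP; with the median added the sum reads 35.9 kcal/mol and misses by 0.2 kcal/mol: within the allowance. This step is itself among the 78 steps counted.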